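`CCC[CH2:6][C@@H:4](C)[N+:2](C)(C)[O-:7]`

A: Three bonds have to be made or broken here: H6-O7 forms, H6-C6 breaks and C4-N2 breaks. The reaction as drawn is `CCC[CH2:6][C@@H:4](C)[N+:2](C)(C)[O-:7]>>CCC/[CH:6]=[CH:4]\C.C[N:2](C)[OH:7]`.

B: Which atom carries what in the reactant?

A: N2 bears two methyl groups, the oxygen O7 and the carbon C4, and it has a formal positive charge. O7 has a formal negative charge. C4 is a stereocentre and bears a methyl group. Its neighbour C6 bears a propyl chain and H6.

B: And what stands on the other side of the arrow?

A: Two molecules. One contains C6 and C4, and there C6-C4 rises to a double bond. The other is `C[N:2](C)[OH:7]`, in which O7 is bonded to both N2 and the former H6.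

B: Does the nitrogen part with its oxygen or its methyl groups?

A: The nitrogen keeps O7 and both methyl groups, and N2 and O7 carry no formal charge in that molecule. As drawn, from left to right, this step is a Cope elimination.

B: We need the terms for energies and bond orders next.

A: The level is B3LYP-D3(BJ)/def2-SVP in the gas phase, the energies are given in electronic energy and a barrier is counted from the minimum at the reactant end of the path, unless something else is named. Charges are IAO charges and bond orders are Wiberg bond orders in the IAO basis.

B: Take the reactant side of the path. Look at H6, O7, C6 and C4-N2.

A: 1% into the stretch of the path in which the bonds change, the electronic energy at B3LYP-D3(BJ)/def2-SVP in the gas phase stands at 6.1 kcal/mol above the minimum at the reactant end of the path; H6-O7 is 1.94 Å long (bond order 0.05), H6-C6 is 1.10 Å long (0.88), C4-N2 is 1.66 Å long (0.79).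

B: Where does the transition state lie?

A: The transition state is reached at 51% of the stretch of the path in which the bonds change.

B: How high is it?

A: The climb comes out as a 16.3 kcal/mol barrier above the minimum at the reactant end of the path, in electronic energy at B3LYP-D3(BJ)/def2-SVP in the gas phase. Beside it stands a 26.1 kcal/mol barrier above the minimum at the reactant end of the path, in electronic energy at ωB97M-V/def2-TZVP//B3LYP-D3(BJ)/def2-SVP in the gas phase.

B: How far have the three bonds come at that point?

A: The three forming and breaking bonds have made 51% of their change in bond order at the transition state, on average: by that measure (under 40% early, over 60% late) it is central; where it lies on the way, in per cent of the stretch, is another measure.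

B: Do H6-C6 and H6-O7 change together or one after the other?

A: Along the path H6-C6 and H6-O7 change together.

B: And where does C4-N2 reach the midpoint of its change?

A: C4-N2 reaches half of its change at 47% of the stretch of the path in which the bonds change. The path has a single stage.

B: Now the product side of the path. Look again at H6, O7, C6 and C4-N2.

A: 99% into the stretch of the path in which the bonds change, the electronic energy at B3LYP-D3(BJ)/def2-SVP in the gas phase stands at 1.3 kcal/mol above the minimum at the reactant end of the path; H6-O7 is 0.99 Å long (bond order 0.80), H6-C6 is 1.97 Å long (0.06), C4-N2 is 2.54 Å long (0.06). The path goes on beyond the point at 99% of that stretch: the energy there is still 7.7 kcal/mol above the minimum at the product end of the path. The calculation gives a reaction energy that comes to -6.4 kcal/mol between the minima at the two ends of the path, in electronic energy at B3LYP-D3(BJ)/def2-SVP in the gas phase.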